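Start with what sits on the reacting atoms. In `Cl[C:6]#[N+:9][N-:5]c1ccccc1` a chain of three atoms runs C6, N9, N5: a chlorine sits on C6, a phenyl group sits on N5, and N9 carries nothing beyond its two neighbours. The drawing puts a plus charge on N9 and a minus charge on N5. The other molecule, `C[C:1]#[CH:4]`, is propyne: C1 bears the methyl group, C4 bears a hydrogen, and a triple bond joins the two.

The ends of the chain can meet the two alkyne carbons in two ways, and each way closes a five-membered ring. The substituted carbon at carbon path is `Cl[C:6]#[N+:9][N-:5]c1ccccc1.C[C:1]#[CH:4]>>C[c:1]1[c:6](Cl)[n:9][n:5](-c2ccccc2)[cH:4]1`. Here C6-C1 forms and N5-C4 forms. The product, `C[c:1]1[cH:4][n:5](-c2ccccc2)[n:9][c:6]1Cl`, has the methyl group on the ring carbon beside the chlorine-bearing C6, and the ring hydrogen sits on the carbon beside the nitrogen with the phenyl group. The substituted carbon at nitrogen path is `Cl[C:6]#[N+:9][N-:5]c1ccccc1.C[C:1]#[CH:4]>>C[c:1]1[n:5](-c2ccccc2)[n:9][c:6](Cl)[cH:4]1`. Here C6-C4 forms and N5-C1 forms. The product, `Cc1cc(Cl)nn1-c1ccccc1`, has the methyl group on the carbon beside the nitrogen with the phenyl group. The two products hold the same atoms and differ in the place of the methyl group.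

From these drawings the forecaster reasoned that C6 was the more reactive end of the chain. It reasoned that the phenyl group would spread the charge on N5 and make that end less reactive. The forecaster thought that C4 would have the larger coefficient in the empty orbital of propyne (probably a mistake, as it is the filled π orbital that is larger on C4) and would be the more exposed site. On the forecaster's premise, the best orbital match should be C6 reaching for C4, with N5 closing onto C1. The forecaster argued that bond formation at C4 should be easier than at the methyl-bearing C1. It expected the bond to C6 to be the more advanced one, so the methyl group should sit at the nitrogen end. The chlorine on C6 should sharpen that preference. The forecaster judged that the substituted carbon at nitrogen path would have the lower barrier, and it also guessed at the size of the gap.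

Here the level is ωB97M-V/def2-TZVP//B3LYP-D3(BJ)/def2-SVP in the gas phase, energies are told in electronic energy and a barrier is measured from the separated molecules, save where something else is named. Concerning the two barriers, the blind forecast that the substituted carbon at nitrogen path would have the lower barrier holds: the barrier in electronic energy above the separated molecules at ωB97M-V/def2-TZVP//B3LYP-D3(BJ)/def2-SVP in the gas phase on the substituted carbon at carbon path, 6.6 kcal/mol, is higher than that on the substituted carbon at nitrogen path, 5.3 kcal/mol. The blind forecast of 2.5 kcal/mol for the gap by which the substituted carbon at nitrogen path would lie below the other, both barriers taken in electronic energy above the separated molecules at ωB97M-V/def2-TZVP//B3LYP-D3(BJ)/def2-SVP in the gas phase, came out 1.2 kcal/mol too large, which counts as a hit.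

In the calculation, the substituted carbon at nitrogen path is favoured over the substituted carbon at carbon path, of the paths computed. Put as a single figure, the barrier in electronic energy above the separated molecules at ωB97M-V/def2-TZVP//B3LYP-D3(BJ)/def2-SVP in the gas phase of the substituted carbon at carbon path lies 1.3 kcal/mol above that of the substituted carbon at nitrogen path. For the ring products, the reaction energy in electronic energy between the separate, relaxed molecules of the two sides at ωB97M-V/def2-TZVP//B3LYP-D3(BJ)/def2-SVP in the gas phase on the substituted carbon at nitrogen path, -115.6 kcal/mol, and that on the substituted carbon at carbon path, -115.5 kcal/mol, are about the same.

Now the transition states, where the reacting atoms form a ring of five atoms on either path. The bond orders are of Wiberg's kind, in the IAO basis and the charges are IAO charges, at B3LYP-D3(BJ)/def2-SVP. The transition state is early in both paths. A chemist next asks how far the new bonds have come. C6-C1 stands at 15% of its change in bond order at the transition state of the substituted carbon at carbon path, and N5-C4 stands at 13% of its change in bond order. C6-C1 and N5-C4 are about equally far along at the transition state of the substituted carbon at carbon path. Turning to the other route, C6-C4 stands at 15% of its change in bond order at the transition state of the substituted carbon at nitrogen path, and N5-C1 stands at 9% of its change in bond order.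

The atoms of the chain can be read across the two paths. At the carbon end, the charge on C6 at the transition state of the substituted carbon at nitrogen path, -0.05 e, and that at the transition state of the substituted carbon at carbon path, -0.06 e, are about the same. At the nitrogen end, the charge on N5 at the transition state of the substituted carbon at nitrogen path, -0.19 e, is more negative than that at the transition state of the substituted carbon at carbon path, -0.16 e. On the route with the methyl-bearing carbon bound to nitrogen, the alkyne carbons carry a charge of -0.24 e on C4 at the transition state of the substituted carbon at nitrogen path and a charge of 0.00 e on C1. On the other route they carry a charge of -0.22 e on C4 at the transition state of the substituted carbon at carbon path and a charge of -0.02 e on C1.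

For the method that supplied the geometries, the barrier in electronic energy above the separated molecules at B3LYP-D3(BJ)/def2-SVP in the gas phase on the substituted carbon at nitrogen path, 1.2 kcal/mol, is lower than that on the substituted carbon at carbon path, 2.6 kcal/mol.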